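Bonds to make and break in `C/[CH:2]=[N+:4](/C)[O-:6].C/[CH:1]=[CH:3]/C(F)(F)F>>C[C@@H:2]1[N:4](C)[O:6][C@H:3](C(F)(F)F)[C@H:1]1C`: C2-C1 forms, O6-C3 forms, and nothing in the drawing breaks outright. C2-N4 drops to a single bond, and C1-C3 drops to a single bond.

The step drawn here, read from left to right, is a 1,3-dipolar cycloaddition of a nitrone to an alkene.

Reading the two partners off the drawing. In `C/[CH:2]=[N+:4](/C)[O-:6]`, C2 carries a methyl group and one hydrogen and is double-bonded to N4. N4 carries a second methyl group and O6, with the formal plus on N4 and the formal minus on O6. In `C/[CH:1]=[CH:3]/C(F)(F)F`, C1 carries a methyl group, C3 carries the trifluoromethyl group, and each of the two has one hydrogen. So the carbon end of the first partner links to the methyl-bearing alkene carbon, and the oxygen end links to the carbon with the trifluoromethyl group. Going round the new ring from C2: N4, O6, C3, C1, and back to C2.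

The product `C[C@H:1]1[C@H:2](C)[N:4](C)[O:6][C@@H:3]1C(F)(F)F` holds a five-membered ring with nitrogen and oxygen as neighbours. In it, N4 and O6 carry no formal charge. C3 keeps the trifluoromethyl group and is bonded to O6 and C1; C1 keeps its methyl group and is bonded to C2 and C3. The path studied here passes through the endo transition state, with the methyl group on the alkene as the reference group.

Conventions, for later me: unless something else is named, an energy here is an electronic energy at B3LYP-D3(BJ)/def2-SVP in the gas phase and a barrier is counted from the complex of the two partners. Also, by bond order is meant the Wiberg bond order in the IAO basis. Along the path the bonds change in one stage.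

Where does the transition state lie? The transition state is reached at 49% of the stretch of the path in which the bonds change. The atoms to watch there are C2, C1, O6 and C3. 49% of the way along the stretch of the path in which the bonds change, the electronic energy at B3LYP-D3(BJ)/def2-SVP in the gas phase lies 19.8 kcal/mol above the complex of the two partners; C2-C1 measures 2.14 Å (bond order 0.42), O6-C3 measures 2.12 Å (0.34).

How high is the climb? It comes out as a 19.8 kcal/mol barrier at B3LYP-D3(BJ)/def2-SVP in the gas phase, in electronic energy, above the complex of the two partners, alongside a 23.3 kcal/mol barrier at ωB97M-V/def2-TZVP//B3LYP-D3(BJ)/def2-SVP in the gas phase, in electronic energy, above the complex of the two partners.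

How far have the two forming bonds got by the transition state? The two forming bonds have made 39% of their change in bond order at the transition state, on average: by that measure (under 40% early, over 60% late) it is early; where it lies on the way, in per cent of the stretch, is another measure.

Now C2-C1 and O6-C3 again, beyond the saddle point. 97% of the way along the stretch of the path in which the bonds change, the electronic energy at B3LYP-D3(BJ)/def2-SVP in the gas phase lies 7.0 kcal/mol below the complex of the two partners; C2-C1 measures 1.61 Å (bond order 0.93), O6-C3 measures 1.60 Å (0.86). The point at 97% of that stretch is not the path's end: its energy stands 10.0 kcal/mol above the minimum at the product end of the path. The calculation gives a reaction energy of -17.0 kcal/mol at B3LYP-D3(BJ)/def2-SVP in the gas phase, in electronic energy, between the minima at the two ends of the path.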